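What number do people mean when they quote "the barrier" of a reaction like this one?

Let us begin with what sits on the reacting atoms in `FC(F)(F)[C:2]([CH:9]=[C:4]=[O:5])=[O:7].Fc1ccc([C:10]#[CH:3])cc1>>Fc1ccc(-[c:10]2[c:4](=[O:5])[cH:9][c:2](C(F)(F)F)[o:7][cH:3]2)cc1`. On the left, C2 bears the trifluoromethyl group and the carbonyl oxygen O7. C9 joins C2 to the ketene carbon C4, which bears O5. In the alkyne, C10 bears the fluorinated phenyl ring and C3 bears a hydrogen. Two new bonds must form, O7-C3 and C4-C10. The ring of the product has six atoms.

The step drawn here, read from left to right, is a [4+2] cycloaddition of an alpha-oxoketene with an alkyne to a 4H-pyran-4-one.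

From these structures the forecaster reasoned that an alkyne would be a sluggish partner. It also judged that the ketene carbon should be exceptionally reactive. The forecaster argued that the polarity match of the two partners should lower the cost. For the overall energy, it reasoned that the cumulated ketene bonds and the triple bond would be spent while two strong bonds would form. It also thought that delocalization in the product ring would add stabilization. The forecaster concluded that the step should run downhill.

A barrier is a difference between two points, and one saddle point can carry several such differences. Here is the convention for what follows: the level is ωB97M-V/def2-TZVP//B3LYP-D3(BJ)/def2-SVP in the gas phase and the energies are given in electronic energy, unless something else is named; a barrier is counted from the separated molecules.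

The calculation gives a 23.7 kcal/mol barrier in electronic energy above the separated molecules at ωB97M-V/def2-TZVP//B3LYP-D3(BJ)/def2-SVP in the gas phase. The blind forecast of 22.0 kcal/mol for the barrier in electronic energy above the separated molecules at ωB97M-V/def2-TZVP//B3LYP-D3(BJ)/def2-SVP in the gas phase lies 1.7 kcal/mol under the calculated value and counts as a hit.

Now we walk through the kinds of energy, starting from that bare figure. The next kind brings a 24.6 kcal/mol barrier in electronic energy with zero-point energy above the separated molecules at ωB97M-V/def2-TZVP//B3LYP-D3(BJ)/def2-SVP in the gas phase.

The enthalpy of activation is the heat content of the saddle point minus that of the separated molecules, with the thermal motion and the pressure-volume term counted in.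

For this quantity we have a 24.2 kcal/mol barrier in enthalpy above the separated molecules at ωB97M-V/def2-TZVP//B3LYP-D3(BJ)/def2-SVP in the gas phase. Free energy opens with a 36.9 kcal/mol barrier in free energy (harmonic, 1 atm) above the separated molecules at ωB97M-V/def2-TZVP//B3LYP-D3(BJ)/def2-SVP in the gas phase. Treating the low modes differently gives a 38.3 kcal/mol barrier in free energy (low modes after Grimme, 1 atm) above the separated molecules at ωB97M-V/def2-TZVP//B3LYP-D3(BJ)/def2-SVP in the gas phase. A change of standard state gives a 35.0 kcal/mol barrier in free energy (harmonic, 1 M) above the separated molecules at ωB97M-V/def2-TZVP//B3LYP-D3(BJ)/def2-SVP in the gas phase. With both choices made at once, we arrive at a 36.4 kcal/mol barrier in free energy (low modes after Grimme, 1 M) above the separated molecules at ωB97M-V/def2-TZVP//B3LYP-D3(BJ)/def2-SVP in the gas phase.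

The geometries can also stay put while the method of scoring them changes: the barrier in electronic energy above the separated molecules in the gas phase, always with the saddle point and the minima on both sides as optimised at B3LYP-D3(BJ)/def2-SVP, comes to 16.0 kcal/mol at B3LYP-D3(BJ)/def2-SVP, 21.7 kcal/mol at B3LYP/6-31G(d), 24.1 kcal/mol at ωB97X-D/6-311+G(d,p) and 23.7 kcal/mol at ωB97M-V/def2-TZVP. Two of these steps can also be written as shifts. Going from B3LYP-D3(BJ)/def2-SVP to B3LYP/6-31G(d)//B3LYP-D3(BJ)/def2-SVP, in electronic energy in the gas phase, raises the barrier, counted from the separated molecules, by 5.7 kcal/mol. Going from B3LYP-D3(BJ)/def2-SVP to ωB97X-D/6-311+G(d,p)//B3LYP-D3(BJ)/def2-SVP, in electronic energy in the gas phase, raises the barrier, counted from the separated molecules, by 8.1 kcal/mol.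

Last comes the place where the step leads.

The step ends with a reaction energy in electronic energy between the separate, relaxed molecules of the two sides at ωB97M-V/def2-TZVP//B3LYP-D3(BJ)/def2-SVP in the gas phase that comes to -54.8 kcal/mol. The blind forecast of -52.0 kcal/mol for the reaction energy in electronic energy between the separate, relaxed molecules of the two sides at ωB97M-V/def2-TZVP//B3LYP-D3(BJ)/def2-SVP in the gas phase lies 2.8 kcal/mol over the calculated value. The path shows a reaction energy in electronic energy between the minima at the two ends of the path at ωB97M-V/def2-TZVP//B3LYP-D3(BJ)/def2-SVP in the gas phase that comes to -49.3 kcal/mol. The same path shows a reaction energy in electronic energy between the minima at the two ends of the path at B3LYP-D3(BJ)/def2-SVP in the gas phase that comes to -53.8 kcal/mol.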